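`Br[C:8]([CH:7]=[CH2:1])=[CH2:5].[CH2:2]=[O:6]`

Note to self, start from the drawing: the one substituent in this step is a bromine on C8, an inner carbon of the diene, right next to the reacting end C5: `Br[C:8]([CH:7]=[CH2:1])=[CH2:5].[CH2:2]=[O:6]>>Br[C:8]1=[CH:7][CH2:1][O:6][CH2:2][CH2:5]1`. As drawn, from left to right, this step is a hetero-Diels-Alder reaction of a diene with a heterodienophile.

The diene, `[CH2:1]=[CH:7][C:8](=[CH2:5])Br`, is a chain of four carbons, C5, C8, C7, C1, with double bonds C5-C8 and C7-C1 linked by the single bond C8-C7. Both ends, C5 and C1, are unsubstituted methylene carbons. C7, the other inner carbon, bears one hydrogen. So C5 has the bromine-bearing carbon as its direct neighbour, while C1 has C7 there and reaches C8 through it.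

The partner, `[CH2:2]=[O:6]`, is formaldehyde: C2 carries two hydrogens and a double bond to O6, and O6 carries nothing else. Neither of its two reacting atoms has a substituent. No atom in either molecule has a formal charge.

Two bonds form, and they tie the ends of the diene to the ends of the carbon-oxygen double bond. C5-C2 forms between the methylene next to the bromine-bearing carbon and the carbon of formaldehyde. C1-O6 forms between the other methylene and the oxygen. No bond breaks. C5-C8, C7-C1 and C2-O6 each drop to a single bond, and C8-C7 rises to a double bond. The carbon-bromine bond stays as drawn.

New in the product, `Br[C:8]1=[CH:7][CH2:1][O:6][CH2:2][CH2:5]1`, is a six-membered ring with one oxygen in it. O6 now bears two carbons, C1 and C2, and the ring's one double bond runs between C7 and the bromine-bearing C8.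

Counted from the separated molecules: electronic energies, gas phase, geometries from B3LYP-D3(BJ)/def2-SVP throughout. -5.1 kcal/mol: by so much this step's barrier moves from B3LYP/def2-SVP, 21.5 kcal/mol, to B3LYP-D3(BJ)/def2-SVP, 16.4 kcal/mol. The class's own record, 638 steps computed alike: a median move of -7.2 kcal/mol, eight of ten from -8.9 kcal/mol to -6.0 kcal/mol: this step lies over the upper end of that span. The barrier at B3LYP/def2-SVP with the class's median added came within 1.7 kcal/mol of the barrier at B3LYP-D3(BJ)/def2-SVP in eight of ten or more of these steps: allow for as much on a next step of the class. For this step the sum did not come within the allowance: 14.3 kcal/mol, 2.1 kcal/mol from its barrier at B3LYP-D3(BJ)/def2-SVP.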